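How high is the barrier to the ring closure drawn here, and how far apart are the two reacting carbons at the transition state? The reaction is `C([CH:9]=[CH2:2])N(c1c(ccc([c:6]1)NC(Nc1cc(cc(Cl)c1)Cl)=O)C)C(C)=O>>[CH2:2][C@@H:9]1CN(C(=O)C)c2c(ccc(NC(=O)Nc3cc(cc(c3)Cl)Cl)[c:6]12)C`. What happens here is a closure of a five-membered ring by an aryl radical onto an allyl group.

In the reactant, one nitrogen carries both an acetyl group and the allyl group. The ring carbon bonded to that nitrogen has C6 on one side and a methyl-bearing ring carbon on the other. The second neighbour of C6 is the ring carbon bearing the urea nitrogen, and the urea chain runs on to a dichlorophenyl ring. C9 is the inner carbon of the allyl double bond, and C2 is its terminal methylene. As drawn, one bond forms, C9-C6, and none breaks. C2-C9 becomes single. In the product, C2 carries the unpaired electron outside the new ring, and C9 is a stereocentre.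

Two questions concern the geometry. How far apart are C9 and C6 at the transition state? And how does C2-C9 stand there? The optimised saddle point shows C9-C6 of length 2.30 Å at the saddle point and a C2-C9 distance of 1.35 Å at the saddle. Beside these stands a C2-C9 distance of 1.32 Å at the reactant end of the path. Ring closure gives C9-C6 measuring 1.52 Å in the path's last minimum and a C2-C9 distance of 1.48 Å at the end of the path.

Now the energies. For these, energies are gas-phase electronic energy, counted from the reactant-side minimum. A neural network potential named OrbMol v2 yielded both energies and geometries. The calculation gives this closure a barrier of 3.9 kcal/mol. And what of the product? The new ring comes with a -32.9 kcal/mol reaction energy between the path's two minima. A single initial conformer lies behind the barrier. The potential imitates ωB97M-V with def2-TZVPD.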